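Looking at `C/[N+:5]([CH2-:4])=[CH:1]/C.CO[CH:7]=[CH2:2]>>CO[C@@H:7]1[C@H:1](C)[N:5](C)[CH2:4][CH2:2]1`, what gets joined to what, and what comes out?

Start with the groups at the reacting atoms. The ylide `C/[N+:5]([CH2-:4])=[CH:1]/C` has a methyl group on C1 and a methyl group on N5, which carries the formal positive charge, and C4 is a methylene end with the formal negative charge. In the partner `CO[CH:7]=[CH2:2]`, C7 bears the methoxy group and C2 is a methylene end. The step drawn here, read from left to right, is a 1,3-dipolar cycloaddition of an azomethine ylide to an alkene.

The product `CO[C@H:7]1[CH2:2][CH2:4][N:5](C)[C@H:1]1C` is a neutral saturated ring of five atoms: N5, C1, C7, C2 and C4. Two new bonds close it. C1-C7 forms, joining the carbon with the methyl group to the carbon with the methoxy group, and C4-C2 forms, joining the two methylene ends. C1-N5 drops to a single bond, and C7-C2 drops to a single bond. N5 is now a neutral amine nitrogen. C1 and C7 are drawn as stereocentres.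

By reaction energy is meant the difference between the separate, relaxed molecules of the two sides; the geometries come from B3LYP-D3(BJ)/def2-SVP and stay the same at both levels; the comparison is of electronic energies in the gas phase. From B3LYP-D3(BJ)/def2-SVP to ωB97M-V/def2-TZVP this step's reaction energy goes from -62.3 kcal/mol to -67.2 kcal/mol: a shift of -4.9 kcal/mol. For this class (449 counted steps), the shift has a median of -6.9 kcal/mol, eight of ten from -8.5 kcal/mol to -5.0 kcal/mol; this step, one of those counted, lies over that span. With a further step of this class in hand, the estimate of the reaction energy at ωB97M-V/def2-TZVP is the value at B3LYP-D3(BJ)/def2-SVP less 6.9 kcal/mol; the margin is 1.9 kcal/mol (how far the span above reaches from its median); that margin is on the change of level alone. Worked on this step, -62.3 kcal/mol less 6.9 kcal/mol makes -69.2 kcal/mol, against -67.2 kcal/mol at ωB97M-V/def2-TZVP, a gap of 2.0 kcal/mol, outside the margin.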